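`C[C:7](C)=[N:1][CH2:6]C.[H]/[N:9]=[CH:8]/O`

Two methyl groups sit on C7 in `C[C:7](C)=[N:1][CH2:6]C`, and the neighbouring N1 carries C6, which bears one methyl group and H6. In `[H]/[N:9]=[CH:8]/O`, C8 bears a hydroxyl group and is double-bonded to N9, which carries its own hydrogen. The step as drawn is `C[C:7](C)=[N:1][CH2:6]C.[H]/[N:9]=[CH:8]/O>>C[C:7](C)(/[N:1]=[CH:6]\C)[CH:8](O)[NH2:9]`. The structures on the two sides name the changes: C7-C8 forms, N9-H6 forms and C6-H6 breaks. C8-N9 drops to a single bond, C6-N1 rises to a double bond and C7-N1 drops to a single bond. At the saddle point the reacting atoms form a ring of six atoms: C7, C8, N9, H6, C6 and N1. The saddle point and the minima on both sides were optimised at B3LYP-D3(BJ)/def2-SVP in gas phase, and every other level here is a single point on those geometries. How high is the barrier at the level of the optimisation? What does the dispersion term contribute to it, and what do the other levels give for this saddle point? Energies are given in electronic energy at B3LYP-D3(BJ)/def2-SVP in the gas phase, unless something else is named, and a barrier is counted from the separated molecules. The optimised structures yield a 36.0 kcal/mol barrier in electronic energy above the separated molecules at B3LYP-D3(BJ)/def2-SVP in the gas phase. A single point comes next and delivers a 44.5 kcal/mol barrier in electronic energy above the separated molecules at B3LYP/def2-SVP//B3LYP-D3(BJ)/def2-SVP in the gas phase. Turning to the dispersion term, at B3LYP-D3(BJ)/def2-SVP, in electronic energy, the D3(BJ) dispersion term lowers the barrier, counted from the separated molecules, by 8.5 kcal/mol. The final single point uses another functional and another basis set, and the calculation arrives at a 44.9 kcal/mol barrier in electronic energy above the separated molecules at M06-2X/def2-TZVP//B3LYP-D3(BJ)/def2-SVP in the gas phase. Stated as a shift, in electronic energy in the gas phase, the change from B3LYP-D3(BJ)/def2-SVP to M06-2X/def2-TZVP//B3LYP-D3(BJ)/def2-SVP raises the barrier, counted from the separated molecules, by 8.9 kcal/mol.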